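How high is the barrier for `Clc1cc[n:7][c:9]([N:8]=[N+:3]=[N-:5])c1>>Clc1cc[n:7]2[n:5][n:3][n:8][c:9]2c1`, and what does the transition state look like?

Let us begin with what the forecaster could see, and what it could not. It could see the structures, the bonds that change, the level of theory and the medium, and it could see no number of the calculation. So read the drawing as it did. The left side has a six-membered ring holding one nitrogen, N7. Its neighbour C9 carries the azide through N8, and the chain runs on through N3 to the terminal N5. The chlorine stands on the ring carbon para to N7. Bonding N5 to N7 closes a new ring through N7, N5, N3, N8 and C9. In the product as drawn, that new ring has five atoms. N7-N5 is the one bond that forms, and none breaks.

As drawn, from left to right, this step is an azide-tetrazole ring closure.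

The forecaster reasoned that the lone pair of N7 would attack N5 as the azide bent back toward the ring nitrogen. It thought the barrier should be set mainly by the cost of bending the near-linear azide and by the loss of some azide delocalization. The forecaster expected the chlorine to make N7 a slightly weaker nucleophile, and it judged that this would push the barrier up a little. It reasoned that the transition state should come with the new bond partly formed and the azide appreciably bent. It expected the N7-N5 separation there to be slightly stretched, because the forming bond would be long and polarizable. The forecaster concluded that the transition state should be central, roughly midway in bond formation and neither reactant-like nor product-like.

Now let us go through the calculation one thing at a time. The path has a single stage. The saddle point on it carries a single imaginary frequency of 280i cm-1.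

For the climb to that point, barriers are counted from the minimum at the reactant end of the path; unless something else is named they are given in electronic energy, in the gas phase, at ωB97M-V/def2-TZVP//B3LYP-D3(BJ)/def2-SVP. Here the calculation gives a 20.5 kcal/mol barrier in electronic energy above the minimum at the reactant end of the path at ωB97M-V/def2-TZVP//B3LYP-D3(BJ)/def2-SVP in the gas phase. The blind forecast of 24.0 kcal/mol for the barrier in electronic energy above the minimum at the reactant end of the path at ωB97M-V/def2-TZVP//B3LYP-D3(BJ)/def2-SVP in the gas phase was 3.5 kcal/mol too high. Beyond the saddle point, the path ends with a reaction energy in electronic energy between the minima at the two ends of the path at ωB97M-V/def2-TZVP//B3LYP-D3(BJ)/def2-SVP in the gas phase that comes to -3.1 kcal/mol.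

Next comes the geometry of the new bond. The optimised structure has N7-N5 at 1.97 Å at the transition state. The forecast of 2.05 Å for N7-N5 was 0.08 Å too long, which counts as a hit. At the other end of the path stands N7-N5 at 1.35 Å at the product end of the path.

One word on the measures we use from here on: the charges are IAO charges and the bond orders are of Wiberg's kind, in the IAO basis, at B3LYP-D3(BJ)/def2-SVP. For the ring nitrogen, the calculation has N7 with a charge of -0.32 e at the reactant end of the path and N7 with a charge of -0.18 e at the transition state. The terminal azide nitrogen appears as N5 with a charge of -0.12 e at the reactant end of the path and N5 with a charge of -0.07 e at the transition state.

Now look at the bonds themselves. The new link shows an N7-N5 bond order of 0.46, and N7-N5 stands at 38% of its change in bond order. Around it in the azide chain we find a C9-N8 bond order of 1.19 and an N3-N5 bond order of 2.09. The blind forecast that the transition state would be central does not hold: this is an early transition state.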